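Start at the reactant end of the path, before any bond has started to change, with the step as drawn: `CCC[C@@H:6]([SiH3:7])[C:8](C)=[O:4]>>CCC/[CH:6]=[C:8](\C)[O:4][SiH3:7]`. As drawn, from left to right, this step is a 1,3-shift of a silyl group from carbon to oxygen.

The molecule on the left is a ketone with a silyl group on the carbon next to the carbonyl carbon. Read along its chain: a propyl group, then C6, then the carbonyl carbon C8, which carries a methyl group and a double bond to O4. C6 has four different neighbours, namely the propyl group, one hydrogen, Si7 and C8, and it is drawn as a stereocentre with a fixed configuration. Si7 carries three hydrogens, and C6 is its one carbon neighbour. O4 is bonded to C8 alone. The drawn molecule has no formal charges and no ring.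

The molecule on the right is a silyl enol ether, an isomer of the ketone, and no second molecule enters or leaves as drawn. Four atoms take part in the change: Si7, C6, C8 and O4. C6, C8 and O4 stand in a row, with Si7 on the C6 end of that row in the ketone and on the O4 end in the enol ether. One bond forms and one breaks: Si7-O4 forms and Si7-C6 breaks. The row between them is redrawn as well: C6-C8 rises to a double bond, and C8-O4 drops to a single bond. No hydrogen changes its atom.

In the enol ether, C6 still bears the propyl group and its hydrogen, and C8 still bears its methyl group. C6 now has three neighbours, so the stereocentre of the ketone is gone. The new double bond is drawn with a fixed geometry, the propyl group on C6 and the methyl group on C8 on the same side. O4 now has two neighbours, C8 and Si7, and Si7 still carries its three hydrogens.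

How far a bond has come means the share that it has made of its change in Wiberg bond order between the path's two ends; energies are electronic, at B3LYP-D3(BJ)/def2-SVP, in the gas phase, counted from the minimum at the reactant end of the path. The barrier comes to 28.0 kcal/mol, the reaction energy to -8.4 kcal/mol. The saddle point has Si7-O4 at 1.92 Å (bond order 0.45) and Si7-C6 at 2.25 Å (bond order 0.41). On the mean the two forming and breaking bonds have come 55% of their way at the saddle point; the 171 steps of its class computed alike show a median of 54%, eight of ten between 52% and 55%: this step lies at the upper edge of that span, within a point of its end. Up to a reaction energy of -7.8 kcal/mol, their median, these steps make up the more downhill half, with saddle points at a median of 53%; the other half at 55%: in this class the bonds have come less far at the saddle points of the more downhill steps; this step is of the more downhill half. The 167 classes computed alike, cut in three by their median reaction energies: in the most downhill third (-107.9 kcal/mol to -35.0 kcal/mol) the classes' saddle points lie at a median of 26%, in the middle third at 39%, in the third at the uphill end (-7.8 kcal/mol to +38.4 kcal/mol) at 51%; this step's class, at -7.8 kcal/mol, is of the last third; for related steps textbooks know this direction, the more downhill the earlier the saddle point, as the Hammond postulate. A next step of this step's class has 2 points to allow for around the class's median: eight of ten or more of its steps keep within that; less far the more downhill that next step is.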